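I write the two reactions down: the first reaction is `C[C:1](C)([CH:12]=O)[C@@H:14](N)[CH:13]=O>>C[C:1](C)=[CH:14]N.O=[CH:12][CH:13]=O`, and the second reaction is `C=[C:6](/[C:7](O)=[CH:11]\N)[CH2:3][NH2:10]>>[NH:10]=[CH2:3].C=[C:6]=[C:7](O)[CH2:11]N`. Which barrier stands higher, the one for the amino dialdehyde that falls apart into an enamine and a two-carbon dialdehyde, or the one for the hydroxy amino diene that sheds an imine and leaves an allene, and does the distance between them stay the same from electronic energy to free energy?

I start with the first reaction. The reactant is `C[C:1](C)([CH:12]=O)[C@@H:14](N)[CH:13]=O`. I read it atom by atom. C1 is a quaternary carbon. It carries two methyl groups, the formyl carbon C12 and the carbon C14. C14 is a stereocentre. It carries one hydrogen, an amino group, the formyl carbon C13 and C1. Along the backbone I walk from C12 to C1 to C14 to C13. That is a chain of four carbons with an aldehyde group at each end. I count six carbons, two oxygens and one nitrogen. There is no ring in the molecule.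

Now the changes, bond by bond. C1-C12 breaks. C14-C13 breaks. C12-C13 forms, and that joins the two formyl carbons to each other. C1-C14 rises to a double bond. Two bonds break, one forms, one changes order, all in the same step. At the transition state the reacting atoms form a ring of four atoms: C1, C12, C13 and C14. I commit to that reading: the two aldehyde ends leave the chain as one unit, and the middle of the chain stays behind as an alkene.

At the end I have `C[C:1](C)=[CH:14]N` and `O=[CH:12][CH:13]=O`. The former is an enamine: C1 still carries its two methyl groups, and C14 still carries its hydrogen and its amino group. The stereocentre at C14 is gone. The latter is a dialdehyde of two carbons, C12 and C13, and that carbon-carbon link was absent at the start. Each aldehyde hydrogen stays on its own carbon. Each oxygen stays on its own carbon too. In this reaction no bond to hydrogen changes.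

On to the second reaction. The reactant is `C=[C:6](/[C:7](O)=[CH:11]\N)[CH2:3][NH2:10]`. It is open-chain as well. C6 is the hub. It has a double bond to a terminal methylene group and single bonds to C3 and C7. C3 is a methylene carbon, and it carries an amino group whose nitrogen is N10. H10 is one of the two hydrogens on N10. C7 carries a hydroxyl group and has a double bond to C11. C11 carries one hydrogen and a second amino group. The molecule is a diene: its two carbon-carbon double bonds are joined through C7-C6. I count five carbons, one oxygen and two nitrogens.

The changes here run around the molecule. N10-H10 breaks. C11-H10 forms. H10 has moved from the nitrogen N10 to the carbon C11. C3-C6 breaks, and that is the one carbon-carbon bond lost here. C3-N10 rises to a double bond. C7-C6 rises to a double bond. C7-C11 drops to a single bond. Two bonds break, one forms, three change order. At the transition state the reacting atoms form a ring of six atoms, and I walk it from H10 to N10 to C3 to C6 to C7 to C11 and back to H10.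

At the end I have `[NH:10]=[CH2:3]` and `C=[C:6]=[C:7](O)[CH2:11]N`. The former is an imine of one carbon, with N10 double-bonded to C3. The latter is an allene: C6 now stands between two double bonds, one to the terminal methylene group and one to C7. C7 keeps its hydroxyl group. C11 keeps its amino group and now carries two hydrogens, the former H10 among them. The chain of four carbons in the allene was there at the start; only C3 has gone.

I lay the two side by side. Each starts as one open-chain molecule and ends as two molecules. Each keeps one amino group untouched. The first reaction breaks two carbon-carbon bonds and forms one; the second reaction breaks one and forms no carbon-carbon bond. The first reaction shifts heavy atoms alone; the second reaction shifts a hydrogen as well. The first reaction closes a ring of four reacting atoms; the second reaction closes one of six. The first drawing has nine heavy atoms, the second eight. The first reactant has two aldehyde groups and one amino group; the second has one hydroxyl group and two amino groups. Putting the two sets of changes next to each other, I note that in the second reaction a hydrogen is among the atoms whose bonds form or break, in the first reaction none is; both start from one molecule and end as more than one; the two are paired because their electronic barriers lie within 5.0 kcal/mol, their heavy atoms within three, they share no molecule and are not of one class.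

The level is ωB97M-V/def2-TZVP on geometries from B3LYP-D3(BJ)/def2-SVP in the gas phase throughout; each barrier is counted from the minimum at the reactant end of the path. Temperature 298.15 K; zero-point and thermal terms from a frequency calculation at B3LYP-D3(BJ)/def2-SVP.

The barrier of the first reaction, kind by kind, in kcal/mol: 60.2 (electronic energy), 58.2 (with zero-point energy), 58.0 (enthalpy), 59.0 (free energy, harmonic, 1 atm), 58.6 (free energy, low modes after Grimme, 1 M).

The second reaction's barrier in kcal/mol: electronic energy 64.8; with zero-point energy 60.2; enthalpy 60.1; free energy (harmonic, 1 atm) 60.0; free energy (low modes after Grimme, 1 M) 60.0.

Each drawing has one molecule on its left side. From 1 atm to 1 M neither free-energy barrier moves: in each reaction one species becomes one saddle point. Apart from the standard state, the last step moves the first reaction's barrier by -0.4 and the second's by 0.0 kcal/mol: the low modes' treatment after Grimme.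

The second reaction's barrier is the higher in both: by 4.6 kcal/mol in electronic energy and by 1.4 kcal/mol in free energy (low modes after Grimme, 1 M), a gap narrower by 3.2 kcal/mol. Step by step, the first reaction's barrier less the second's changes by +2.6 with zero-point energy, by -0.1 on the way to enthalpy, by +1.1 on the way to free energy and by -0.4 kcal/mol in the last step: together +3.2 kcal/mol, from -4.6 kcal/mol in electronic energy to -1.4 kcal/mol in free energy (low modes after Grimme, 1 M); a plus raises the first reaction's barrier against the second's. No other step moves the gap as far as zero-point energy does; among pairs of this kind (a hydrogen at the changing bonds in one reaction alone; both from one molecule to more than one) drawn as this one is, computed alike, in which one step leads at all, it is that step in 81 of every 100. Zero-point energy shifts the second reaction's barrier by -4.6 and the first reaction's by -2.0 kcal/mol; 2.6 kcal/mol lies between the two steps, and the lower one is the second reaction's.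

N10-H10 sits in the amino group on C3, at the end of the arm that hangs from C6.

The first reaction has eleven modes above 2,500 cm-1 in the reactant and eleven at the saddle point; the second has ten and nine; in both the first count equals the number of bonds to hydrogen atoms; N10-H10, the one bond to hydrogen that breaks in the second reaction, stands beside one such mode that is missing at its saddle point; the first reaction has no bond to hydrogen that breaks and keeps every such mode.

Each drawing sorts into its bonds to hydrogen and everything else: of the two zero-point steps the modes above 2,500 cm-1 give +0.1 in the first reaction and -5.5 kcal/mol in the second, 5.6 kcal/mol apart, the lower in the second reaction; all other modes together give -2.1 in the first and +0.9 kcal/mol in the second.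

My pair has a hydrogen on the move in the second reaction alone, and the zero-point step is the lower where a hydrogen is among the atoms whose bonds form or break, as in 82 of 100 pairs of this kind; here every pair of the kind is counted, whichever step leads, and only the two zero-point steps are compared.

The modes above 2,500 cm-1 are the stretches of the bonds to hydrogen; in the second reaction the hydrogen whose bond breaks has no such stretch at the saddle point, and that stretch's zero-point energy comes off the barrier; all other modes together take back 3.0 kcal/mol of the 5.6 kcal/mol that the modes above 2,500 cm-1 put between the two zero-point steps.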